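Two bonds have to be made in `Fc1ccc([C:8]#[N+:6][O-:1])cc1.C/[CH:5]=[CH:4]/Cl>>C[C@H:5]1[O:1][N:6]=[C:8](c2ccc(F)cc2)[C@@H:4]1Cl`: C8-C4 and O1-C5. No bond breaks. The other changes are changes of order: C4-C5 drops to a single bond, and C8-N6 drops to a double bond.

Which atoms carry these labels? One partner is a nitrile oxide, a chain of three atoms: C8, N6 and O1. C8 holds the fluorophenyl group and is triply bonded to N6. N6 bears a formal positive charge, and O1, at the end of the chain, bears a formal negative one. The other partner is an alkene whose double bond joins C4, which holds the chlorine, to C5, which holds the methyl group. As drawn, the chlorine and the methyl group stand on opposite sides of that double bond.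

Which end of the chain meets which end of the alkene? The new bond O1-C5 ties the oxygen to the carbon with the methyl group. The new bond C8-C4 ties the carbon with the fluorophenyl group to the carbon with the chlorine.

What does the product look like? It is an isoxazoline, a ring of five atoms that runs O1, N6, C8, C4, C5 and back to O1. N6 and C8 share a double bond in it, and neither formal charge remains. C4 and C5 are both stereocentres as drawn, and the fluorophenyl group stays on C8.

How are the two new bonds made? C8-C4 and O1-C5 form in the same step, and at the transition state the reacting atoms form a ring of five atoms.

How high is the barrier of this step?

Energies are electronic, at B3LYP-D3(BJ)/def2-SVP; the barrier is counted from the complex of the two partners; each number in a solvent rests on single points at the gas-phase geometries and is set against the gas phase; 0.5 kcal/mol or less counts as about the same. The calculation finds a barrier of 17.3 kcal/mol in the gas phase.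

In the conductor-like model acetonitrile raises the barrier by 0.1 kcal/mol and toluene leaves it unchanged to the tenth of a kcal/mol: both count as about the same as in the gas phase. In SMD acetonitrile leaves the barrier unchanged to the tenth of a kcal/mol and toluene raises it by 0.4 kcal/mol: both count as about the same as in the gas phase. For each solvent the two continuum models, the conductor-like one and SMD, give barriers within 0.5 kcal/mol of each other.

What of O1, N6, C8, C4 and C5?

The charges are IAO charges. The labelled atoms are O1, N6 and C8 of the nitrile oxide and C4 and C5 of the alkene: C8-C4 and O1-C5 form, C4-C5 drops to a single bond, and C8-N6 drops to a double bond. The labelled atoms bear 0.16 e less charge, whatever its sign, at the transition state than at the reactant end of the path. Of every 100 steps computed alike whose labelled atoms bear over 0.10 e less charge, signs aside, at the transition state, acetonitrile in the conductor-like model lowers the barrier in 31, leaves it about the same in 36 and raises it in 33: this step is one of the 36 with about the same barrier; in SMD acetonitrile leaves this step's barrier about the same.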